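The forecaster could see the drawn structures, the two bonds that change, the level and the medium; it could see no number of the calculation. The reaction as drawn is `C(=O)(O)C[N:4](CCC1(C(=O)c2c(C1=O)cccc2)c1ccccc1)C.[CH2:6](C(=O)NC)[Cl:3]>>CNC(=O)[CH2:6][N@+:4](C)(CCC1(c2ccccc2)C(=O)c2ccccc2C1=O)CC(=O)O.[Cl-:3]`. The substrate `c1(C2(CC[N:4](CC(O)=O)C)C(c3c(cccc3)C2=O)=O)ccccc1` supplies N4, and the chloroacetamide `[CH2:6](C(=O)NC)[Cl:3]` supplies C6 and Cl3. N4-C6 forms and C6-Cl3 breaks. The step is a displacement of halide from an alkyl halide by a tertiary amine. Both reactants are neutral. C6 is the methylene carbon between Cl3 and the amide carbonyl, and N4 carries three carbon groups. In the product N4 bears a positive charge and four carbon groups, beside a chloride anion.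

The forecaster reasoned that charge had to arise from two neutral partners, with only the molecule's own polar groups to stabilize it. It expected the acid arm on N4 to weaken the nucleophile a little. The forecaster thought that the amide carbonyl next to C6 would help the backside displacement. It reasoned that the amide hydrogen and the acidic hydrogen could reach Cl3 as it left and would lower the electronic barrier. The forecaster expected a further free-energy cost from joining two molecules and freezing their flexible chains. For the geometry, it reasoned that the need to separate charge would stretch C6-Cl3 beyond its normal length. It judged that the activated carbon would allow N4-C6 to stay longer than the final bond in the product.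

The neural network potential OrbMol v2 gave both geometries and energies. The scale is gas-phase free energy (298 K, 1 atm, low modes after Grimme), from the separate molecules, except where stated. The calculation assigns this step a 37.3 kcal/mol barrier. The blind guess of 28.0 kcal/mol for the barrier lay 9.3 kcal/mol too low. The path was traced from one starting conformer.

The next question is what the transition state looks like. GFN2-xTB yielded charges and Wiberg bond orders. The two changing bonds show a bond order of 0.38 for N4-C6 in the transition state and a bond order of 0.47 for C6-Cl3. Between the partners, the substrate has given up charge at the saddle point, and the chloroacetamide has taken up charge at the transition state.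

The lengths come next, beginning with the new bond. The product has N4-C6 of length 1.51 Å in the path's last minimum, and the computed saddle point shows N4-C6 measuring 1.99 Å at the saddle point. The guess of 2.00 Å for N4-C6 proved 0.01 Å too long. The bond that breaks remains. The computed structures give C6-Cl3 measuring 1.79 Å at the start of the path and a C6-Cl3 distance of 2.35 Å in the transition structure. The forecast of 2.40 Å for C6-Cl3 ended up 0.05 Å too long. The potential aims to copy ωB97M-V with def2-TZVPD.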